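We put the structure on the board: `N(C)([CH2:4][c:8]1n2ccc(C)cc2[n:3][c:6]1-[c:7]1[cH:2]cc([N+]([O-])=O)c[c:9]1[Br:5])C`. We start at the methyl group on the six-membered ring, walk round that ring to the bridgehead nitrogen, and step into the fused five-membered ring. Its atom C6 holds the bond to C7, and beyond C7 lies a benzene ring with a nitro group opposite C7. The bond C6-C7 is our moving part. No bond forms or breaks: this is a biaryl-type turn through the plane. Of the four atoms beside the axis, C8 bears a methylene carbon, N3 is bare, C9 bears a bromine and C2 bears a hydrogen. At the transition state C8 faces C2 and N3 faces C9. OrbMol v2 (a neural network potential) gave geometries and energies.

The forecaster saw only this drawing and the motion. The forecaster judged this path the kinder flat passage, with the bromine beside N3 and the arm on C8 beside H2, whereas the worse passage pushed the arm into the bromine. Even so, the forecaster counted a pair of penalties: the bromine's electron cloud pressed on the nitrogen lone pair, sterically and electrostatically, though the wide exterior angles of the five-membered ring relieved part of this, and H4 with its neighbours crowded H2, forcing the arm to rotate away and the rings to splay and bend. Conjugation regained at planarity, the forecaster reasoned, offset only a little of this, even with the nitro group helping by making the benzene ring electron-poor and inviting donation from the electron-rich fused ring. With the arm and the bromine both resisting coplanarity, the forecaster pictured a strongly twisted start and settled on a moderate barrier.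

Now we turn to the calculation. The potential aims to copy ωB97M-V with def2-TZVPD. We follow the whole turn first: the twist of one ring against the other moves from about 55° through 6° at the saddle point to about 80°. On the twist at the start the forecaster said 58°, which is about 3° too wide. Next we look at the hinge. C6-C7 is 1.48 Å at all three points; in the form it leaves the angle C8-C6-C7 is 126°, at the saddle point 128°, in the form it reaches 125°. The dihedral angle C8-C6-C7-C9 is 174° in the transition structure. Then we walk along both edges of the passing rings. On the edge where C8 faces C2, the closest contact at the saddle point is H4···H2 at 1.94 Å. Where N3 passes C9, N3···Br5 closes to 2.97 Å at the transition state. Now we write the energies on the board. Barriers count from the starting minimum, as gas-phase electronic energy. For this turn we read a 6.9 kcal/mol barrier. The barrier belongs to a single starting conformer. The forecast of 7.0 kcal/mol for the barrier lay 0.1 kcal/mol too high. The end minus the start comes to 0.7 kcal/mol, and the two count as level. A second flat form, C8 beside C9, was left out.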